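As drawn, the two reactants `[H]/[N:2]=[C:4](\C(N)=O)[CH:3](N)[NH2:5]` and `[H]/[N:2]=[C:4](\N)[CH:3](N)[NH2:5]` share everything except the group on C4. C4 is the imine carbon, doubly bonded to N2 and singly bonded to C3, and C3 carries two amino groups, one of them N5. In the reaction `[H]/[N:2]=[C:4](\C(N)=O)[CH:3](N)[NH2:5]>>NC(=O)[C:4]1([NH2:5])[NH:2][CH:3]1N` the bonds C4-N5 and C3-N2 form and C3-N5 breaks, while C4-N2 drops to a single bond; the product holds a three-membered ring of C3, C4 and N2. The reacting atoms form a ring of four atoms at the transition state. The varied group, carbamoyl in one member and amino in the other, therefore sits directly on an atom that gains a bond.

The forecaster reasoned that an amino group on C4 would be conjugated with the imine double bond and would stabilise the starting material. It reasoned that this conjugation would be given up as C4 becomes tetrahedral, and that C4 would be a poor acceptor for the incoming N5. The forecaster expected the carbamoyl group to make C4 electrophilic and to sacrifice a weaker delocalisation. A weakened nucleophilicity of N2 was thought to be a counterweight that should weigh less than the gain at C4. The carbamoyl member was expected to have the lower barrier, by a moderate margin.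

For the energies, what follows is electronic energy at ωB97M-V/def2-TZVP on geometries from B3LYP-D3(BJ)/def2-SVP in the gas phase wherever nothing else is named, with each barrier counted from the minimum at the reactant end of the path. On the ordering, the blind forecast that the carbamoyl member would have the lower barrier holds: the barrier in electronic energy above the minimum at the reactant end of the path at ωB97M-V/def2-TZVP//B3LYP-D3(BJ)/def2-SVP in the gas phase for the amino member, 63.1 kcal/mol, is higher than that for the carbamoyl member, 52.2 kcal/mol. As to the size of the difference, the blind forecast of 5.0 kcal/mol for the gap by which the carbamoyl member would lie below the other, both barriers taken in electronic energy above the minimum at the reactant end of the path at ωB97M-V/def2-TZVP//B3LYP-D3(BJ)/def2-SVP in the gas phase, came out 5.9 kcal/mol too small. From one member to the other, the barrier in electronic energy above the minimum at the reactant end of the path at ωB97M-V/def2-TZVP//B3LYP-D3(BJ)/def2-SVP in the gas phase of the carbamoyl member lies 10.9 kcal/mol below that of the amino member.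

The group stands on C4. The bond to ask about next is C4-N5, and here by bond order is meant the Wiberg bond order in the IAO basis, at B3LYP-D3(BJ)/def2-SVP. In the computed saddle points, the share of its change in bond order that C4-N5 has made at the transition state of the carbamoyl member, 56%, is smaller than that at the transition state of the amino member, 70%. For the breaking bond, C3-N5 at the transition state of the amino member, 2.07 Å, is shorter than that bond at the transition state of the carbamoyl member, 2.25 Å. Within the carbamoyl member, at the transition state of the carbamoyl member, C3-N5 is further along than C4-N5, and at the transition state of the carbamoyl member, C4-N5 is further along than C3-N2. Within the amino member, at the transition state of the amino member, C3-N2 is less advanced than C4-N5, and C3-N5 is further along than C3-N2 at the transition state of the amino member. For the remaining quantities, the two members are about the same in the C3-N2 distance, the share of its change in bond order that C3-N2 has made and the share of its change in bond order that C3-N5 has made, all at the transition state. Along the path as a whole, the transition state is central in both members. At the product end, the reaction energy in electronic energy between the minima at the two ends of the path at ωB97M-V/def2-TZVP//B3LYP-D3(BJ)/def2-SVP in the gas phase for the carbamoyl member, 1.5 kcal/mol, is lower than that for the amino member, 25.4 kcal/mol.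

How does the C4-N5 distance at the transition state go with the barrier in this pair? In this pair the lower barrier in electronic energy above the minimum at the reactant end of the path at ωB97M-V/def2-TZVP//B3LYP-D3(BJ)/def2-SVP in the gas phase goes with the longer C4-N5 distance at the transition state.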